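Notes for later: nitrile sulfide plus a ring carbonyl. The step as drawn: `[CH:2]#[N+:3][S-:4].C1CC[C:5](=[O:8])C1>>C1CC[C:5]2(C1)[CH:2]=[N:3][S:4][O:8]2`. As drawn, from left to right, this step is a 1,3-dipolar cycloaddition of a nitrile sulfide to a carbonyl group. This way round is computed here as a rival to the other one; whether partners of these two kinds take it in an experiment is not said here.

Reactant end. Two separate molecules stand here, `[CH:2]#[N+:3][S-:4]` and `C1CC[C:5](=[O:8])C1`. The nitrile sulfide is a chain of three heavy atoms: C2 carries the one hydrogen and a triple bond to N3, N3 carries the formal plus charge, and S4, at the other end of the chain, carries the formal minus charge. The carbonyl partner is a five-membered ring of carbons with one carbonyl group: C5 is the ring carbon, double-bonded to O8, and nothing on this molecule has a formal charge. At this end of the path C2 and C5 stand unbonded, and so do S4 and O8.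

Now the right-hand side. C2-C5 forms and S4-O8 forms, two new bonds. C5-O8 drops to a single bond. C2 keeps its one hydrogen and is double-bonded to N3 on the right. S4 goes from one bond to two, to N3 and to O8, and the formal charges are gone. The product has two five-membered rings that share one carbon atom. The shared carbon is C5: it holds C2 and O8 in the new ring and two methylene groups of the old ring in the other. The new ring runs from C5 through C2, N3, S4 and O8 back to C5.

Open: the place of the transition state on the path, its height, and how far the bond changes have come there. Convention for these notes: barriers are counted from the complex of the two partners; unless something else is named they are given in electronic energy, in the gas phase, at B3LYP-D3(BJ)/def2-SVP. For the bonds: the bond orders are of Wiberg's kind, in the IAO basis and the charges are IAO charges. The path has a single stage.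

Where does the transition state lie? The transition state comes at 40% of the stretch of the path in which the bonds change.

How high is the barrier? The calculation gives a 23.5 kcal/mol barrier in electronic energy above the complex of the two partners at B3LYP-D3(BJ)/def2-SVP in the gas phase. Beside that number stands a 26.6 kcal/mol barrier in electronic energy above the complex of the two partners at ωB97M-V/def2-TZVP//B3LYP-D3(BJ)/def2-SVP in the gas phase.

Early or late? Judged by how far the bond changes have come at the transition state, 38% on average (under 40% early, over 60% late), the transition state is early; the per cent of the stretch says where it lies on the way, which is another measure.

Now look at C2 and C5, then S4 and O8, the atom pairs that end up bonded. 50% into the stretch of the path in which the bonds change, the electronic energy at B3LYP-D3(BJ)/def2-SVP in the gas phase stands at 21.5 kcal/mol above the complex of the two partners; C2-C5 is 1.79 Å long (bond order 0.64), S4-O8 is 2.44 Å long (0.39).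

Back to the same two pairs, C2 with C5 and S4 with O8. 99% into that stretch the energy stands at -1.3 kcal/mol; C2-C5 is 1.53 Å long (bond order 0.96), S4-O8 is 1.91 Å long (0.77). The point at 99% of that stretch is not the path's end: its energy stands 7.8 kcal/mol above the minimum at the product end of the path. The step has a reaction energy in electronic energy between the minima at the two ends of the path at B3LYP-D3(BJ)/def2-SVP in the gas phase that comes to -9.1 kcal/mol. With the geometries unchanged, a better level, ωB97M-V/def2-TZVP, gives this step a reaction energy of -21.1 kcal/mol.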